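Which bonds are made and which are lost between the labelled atoms of the step `FC(F)(F)[C:5]#[N+:7][O-:9].CO[C@@H](C)[CH:6]=[O:8]>>CO[C@@H](C)[C@H:6]1[O:9][N:7]=[C:5](C(F)(F)F)[O:8]1`?

The step drawn here, read from left to right, is a 1,3-dipolar cycloaddition of a nitrile oxide to a carbonyl group.

Two bonds have to form, C5-O8 and O9-C6, and nothing breaks outright: C5-N7 drops to a double bond and O8-C6 drops to a single bond. One molecule, `[O-:9][N+:7]#[C:5]C(F)(F)F`, is the nitrile oxide: C5 carries the trifluoromethyl group and a triple bond to N7, which bears a formal positive charge, and O9, bonded to N7, bears a formal negative charge. The other, `CO[C@@H](C)[CH:6]=[O:8]`, is an aldehyde: its carbonyl carbon C6 carries one hydrogen and is bonded to a stereogenic carbon bearing a methoxy group and a methyl group, and O8 is the carbonyl oxygen. The product `CO[C@@H](C)[C@H:6]1[O:9][N:7]=[C:5](C(F)(F)F)[O:8]1` has a five-membered ring in the order C6, O9, N7, C5, O8, with both formal charges gone. C6 is a stereocentre in the product, with its configuration as drawn.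

No structure was relaxed in a solvent model: each such model acts on the gas-phase geometries as they are; each barrier stands above the separated molecules; the barriers told here are electronic energies, all at B3LYP-D3(BJ)/def2-SVP.

For this step a barrier of 11.2 kcal/mol in the gas phase stands beside one of 12.6 kcal/mol in a conductor-like polarizable continuum model of toluene: a change of +1.4 kcal/mol.

With 72 steps of this class counted, the median of the shifts is +1.5 kcal/mol, and +1.2 kcal/mol to +1.9 kcal/mol is the span of eight in ten; this step belongs to those counted and lies within that span.

When a further step of the class is taken up, the class's rule gives that step's barrier in the conductor-like model of toluene as the one in the gas phase plus 1.5 kcal/mol; the margin that goes with the estimate is 0.4 kcal/mol (so far does the span reach from its median); the margin tells how well the one medium's barrier can stand in for the other's, nothing on the continuum model's accuracy.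

This step's barrier by the rule is 11.2 kcal/mol plus 1.5 kcal/mol, which is 12.7 kcal/mol, and the calculation in the conductor-like model of toluene has 12.6 kcal/mol, and that leaves 0.1 kcal/mol, inside the margin; had nothing been added, 1.4 kcal/mol would lie between the two.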